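`c1ccc([C:2]#[N+:1][S-:6])cc1.C[C:4]#[C:8]c1ccoc1`

Look at what sits on the reacting atoms. In `c1ccc([C:2]#[N+:1][S-:6])cc1` a phenyl ring sits on C2, and C2 is joined to N1, which carries S6. The alkyne partner has a methyl group on C4 and, on C8, the group that varies. Drawn for the 3-furyl member, the whole change is `c1ccc([C:2]#[N+:1][S-:6])cc1.C[C:4]#[C:8]c1ccoc1>>C[c:4]1[s:6][n:1][c:2](-c2ccccc2)[c:8]1-c1ccoc1`. Two bonds form, C2-C8 and S6-C4. The product `C[c:4]1[s:6][n:1][c:2](-c2ccccc2)[c:8]1-c1ccoc1` holds a ring of five atoms with sulfur and nitrogen bonded to each other. The phenyl ring and the methyl group stay the same throughout the series, and the one thing that changes is the group on C8.

What are these groups, as drawn? The five alkynes are `C[C:4]#[C:8]c1ccoc1` with the 3-furyl group, `C[C:4]#[C:8]c1ncco1` with the oxazol-2-yl group, `C[C:4]#[C:8]C1OCCO1` with the 1,3-dioxolan-2-yl group, `C[C:4]#[C:8]C(C)C` with the isopropyl group and `C[C:4]#[C:8]c1ccco1` with the 2-furyl group. Three of the five groups are unsaturated rings of five atoms. Each of them reaches C8 through a ring carbon. In the 3-furyl group that carbon has two carbon neighbours in the ring. In the 2-furyl group it is bonded to the ring oxygen, and in the oxazol-2-yl group it is bonded to both the ring oxygen and the ring nitrogen. The two remaining groups reach C8 through a saturated carbon. In the 1,3-dioxolan-2-yl group that carbon lies in a saturated ring and bears both of its oxygens. In the isopropyl group it bears two methyl groups.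

What should these differences do to the climb to the transition state? The forecaster reasoned that the barrier would depend on how well the group lowers the empty orbital of the alkyne. From the structures one would expect conjugating groups to help most. The forecaster reasoned that the oxazol-2-yl ring would pull electron density out of the alkyne and should give the lowest barrier. The 2-furyl ring should come second because the forecaster thought that conjugation with a ring would still beat a saturated group. The forecaster judged that the 3-furyl ring would conjugate less effectively and should come third. The two saturated groups were expected to offer no conjugation at all. The forecaster expected the 1,3-dioxolan-2-yl group to come next because its two oxygens should pull on the empty orbital of the alkyne. The isopropyl group was expected to give the highest barrier because an alkyl group should offer no electronic help.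

Unless the sentence names something else, read every energy as electronic energy at ωB97M-V/def2-TZVP on geometries from B3LYP-D3(BJ)/def2-SVP in the gas phase and every barrier as measured from the complex of the two partners.

Now the barriers, member by member. The blind forecast that the barriers would rise in the order the oxazol-2-yl member, the 2-furyl member, the 3-furyl member, the 1,3-dioxolan-2-yl member and the isopropyl member holds as far as the calculation tells them apart: in rising order of the barrier in electronic energy above the complex of the two partners at ωB97M-V/def2-TZVP//B3LYP-D3(BJ)/def2-SVP in the gas phase: the oxazol-2-yl member, 17.2 kcal/mol; the 2-furyl member, 19.2 kcal/mol, and the 3-furyl member, 20.1 kcal/mol, about the same; the 1,3-dioxolan-2-yl member, 21.2 kcal/mol, and the isopropyl member, 21.2 kcal/mol, about the same. Across the series the calculation finds a range of 4.0 kcal/mol between the lowest and the highest value of the barrier in electronic energy above the complex of the two partners at ωB97M-V/def2-TZVP//B3LYP-D3(BJ)/def2-SVP in the gas phase in the series. The method behind the geometries gives a range of 3.7 kcal/mol between the lowest and the highest value of the barrier in electronic energy above the complex of the two partners at B3LYP-D3(BJ)/def2-SVP in the gas phase in the series.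

How much energy separates the two ends of the path? As computed, in rising order of the reaction energy in electronic energy between the minima at the two ends of the path at ωB97M-V/def2-TZVP//B3LYP-D3(BJ)/def2-SVP in the gas phase: the oxazol-2-yl member, -78.0 kcal/mol; the 2-furyl member, -75.8 kcal/mol, and the 3-furyl member, -75.5 kcal/mol, and the 1,3-dioxolan-2-yl member, -75.3 kcal/mol, about the same; the isopropyl member, -73.3 kcal/mol. Does the reaction energy go along with the barrier here?

Among the five members, in every pair that differs in both, the lower barrier in electronic energy above the complex of the two partners at ωB97M-V/def2-TZVP//B3LYP-D3(BJ)/def2-SVP in the gas phase goes with the lower reaction energy between the minima at the two ends of the path; in two further pairs the barrier differs though the reaction energy does not.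

Now to the transition state itself. By bond order is meant the Wiberg bond order in the IAO basis, by charge the IAO charge, at B3LYP-D3(BJ)/def2-SVP.

How far has the path come at that point? The transition state is early in all five members. Take one ring member and one saturated member for a closer look. The two forming bonds have made 21% of their change in bond order on average at the transition state of the oxazol-2-yl member, and the two forming bonds have made 19% of their change in bond order on average at the transition state of the isopropyl member. The bond between C2 and C8 can also be followed as a distance. For the same two members the optimised structures have a C2-C8 distance of 2.35 Å at the transition state of the oxazol-2-yl member and a C2-C8 distance of 2.33 Å at the transition state of the isopropyl member.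

How evenly do the two new bonds change? Each member has its own value of the synchronicity, and in rising order of the synchronicity at the transition state: the oxazol-2-yl member, 0.86, and the 3-furyl member, 0.87, and the 2-furyl member, 0.88, about the same; the 1,3-dioxolan-2-yl member, 0.98, and the isopropyl member, 1.00, about the same. Three members can be stated bond by bond. At the transition state of the 1,3-dioxolan-2-yl member, S6-C4 and C2-C8 are about equally far along, and at the transition state of the 2-furyl member, S6-C4 and C2-C8 are about equally far along. S6-C4 and C2-C8 are about equally far along at the transition state of the isopropyl member.

One atom of the alkyne remains to be looked at: C4, the carbon that bears the methyl group and bonds to S6. The calculation places -0.02 e on C4 at the transition state of the 3-furyl member and 0.02 e on C4 at the transition state of the oxazol-2-yl member. Beside these stand -0.01 e on C4 at the transition state of the 1,3-dioxolan-2-yl member and -0.03 e on C4 at the transition state of the isopropyl member. The remaining member has 0.00 e on C4 at the transition state of the 2-furyl member. Does the charge on C4 at the transition state go along with the barrier?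

Among the five members, in every pair that differs in both, the lower barrier in electronic energy above the complex of the two partners at ωB97M-V/def2-TZVP//B3LYP-D3(BJ)/def2-SVP in the gas phase goes with the more positive charge on C4 at the transition state; in four further pairs the barrier differs though that charge does not.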